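As drawn in `Fc1cc(F)cc([C@@H:7]2[CH2:6][C:3](C(F)(F)F)=[N:4]2)c1>>Fc1cc(F)cc(/[CH:7]=[N:4]/[C:3](C(F)(F)F)=[CH2:6])c1`, a trifluoromethyl group sits on C3 and a difluorophenyl group on C7, with the two fluorine atoms at the meta positions of the benzene ring. C7 also bears one hydrogen and is a stereocentre. C6 is a methylene carbon standing between C3 and C7, with no substituent other than its two hydrogens. C3 is joined to N4 by a double bond, and N4 is joined to C7 by a single bond; the nitrogen bears no substituent. The reactant is a neutral four-membered ring of three carbons and one nitrogen. In the reaction, C6-C7 breaks and the ring opens. C6-C3 rises to a double bond, C3-N4 drops to a single bond, and N4-C7 rises to a double bond, drawn in the (E) form. The product is an open chain with two new double bonds: C6 is now a terminal methylene end on C3, N4 links the two double bonds, and C7 holds the aryl group and one hydrogen as a carbon that is no longer a stereocentre. The numbers of 32 reactions of our own computing, each, as drawn, a four-electron ring opening of a 1-azetine, stand together on a card (a summary in numbers, counted over reactions of one class) of this reaction's class; without exception they start from a 1-azetine with a methoxy, phenyl or trifluoromethyl group at position 2 and an aryl or hetaryl group at position 4; the card takes, of each reaction, the path that forms the new carbon-nitrogen double bond in the (E) form. The setting: electronic energy, ωB97M-V/def2-TZVP//B3LYP-D3(BJ)/def2-SVP, the gas phase; a barrier is measured from the minimum at the reactant end of the path. The card's barriers: median 31.5 kcal/mol; eight in ten from 30.4 kcal/mol to 34.4 kcal/mol. Tried on its own members, each left out in turn, the median of the others misses the calculated barrier by 1.6 kcal/mol on the mean; 69% of these estimates lie within two kcal/mol. Estimated from the other members alone, this reaction's barrier is 31.7 kcal/mol. This reaction's barrier from the calculation itself is 30.9 kcal/mol. Against the card's middle eight tenths this barrier lies inside the span. The estimate is 0.8 kcal/mol too high; this miss is smaller than the card's mean error, 1.6 kcal/mol. At the saddle point, in eight of ten of the card's reactions C6-C7 measures between 2.09 Å and 2.16 Å; the card's estimate is 2.10 Å, the calculated length 2.10 Å.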